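In `CC(=O)/[CH:6]=[N+:9](/C)[O-:5].c1coc([C:2]#[N:3])n1>>CC(=O)[C@@H:6]1[N:9](C)[O:5][C:2](c2ncco2)=[N:3]1` two bonds have to be made, C6-N3 and O5-C2. C6-N9 drops to a single bond, and the triple bond N3-C2 ends as a double bond. As drawn, from left to right, this step is a 1,3-dipolar cycloaddition of a nitrone to a nitrile. On the left of the arrow, C6 carries the acetyl group, N9 carries a methyl group and O5 is the negatively charged oxygen on N9. The second molecule brings the nitrile, with C2 attached to the oxazole ring. As drawn, the product holds a five-membered ring of C6, N9, O5, C2 and N3.

As someone planning to make this ring, I want a barrier, and a barrier always comes from some level of theory. The saddle point and the minima on both sides were optimised at B3LYP-D3(BJ)/def2-SVP, and every other level here is a single point on those geometries. At the saddle point the reacting atoms form a ring of five atoms, and the carbonyl group on C6 is s-trans. How high is the barrier at the level that supplied the structures? What do the other two levels give on the same geometries? And how far apart are the numbers?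

Unless something else is named, an energy here is an electronic energy at B3LYP-D3(BJ)/def2-SVP in the gas phase, and a barrier is counted from the separated molecules. For the climb to the saddle point, the calculation gives a 12.1 kcal/mol barrier in electronic energy above the separated molecules at B3LYP-D3(BJ)/def2-SVP in the gas phase. Changing the basis set, on the same geometries, brings an 11.3 kcal/mol barrier in electronic energy above the separated molecules at B3LYP-D3(BJ)/6-31G(d)//B3LYP-D3(BJ)/def2-SVP in the gas phase. With a different functional and a different basis set, those geometries come to a 15.0 kcal/mol barrier in electronic energy above the separated molecules at M06-2X/def2-TZVP//B3LYP-D3(BJ)/def2-SVP in the gas phase.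

Now the step as a whole, from the starting materials to the ring. The level that supplied the structures has a -24.1 kcal/mol reaction energy in electronic energy between the separate, relaxed molecules of the two sides at B3LYP-D3(BJ)/def2-SVP in the gas phase. On the same geometries, the changed basis set brings a -24.8 kcal/mol reaction energy in electronic energy between the separate, relaxed molecules of the two sides at B3LYP-D3(BJ)/6-31G(d)//B3LYP-D3(BJ)/def2-SVP in the gas phase. The remaining level, on those geometries, comes to a -26.2 kcal/mol reaction energy in electronic energy between the separate, relaxed molecules of the two sides at M06-2X/def2-TZVP//B3LYP-D3(BJ)/def2-SVP in the gas phase.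

What separates the barriers, level by level? Taking the changed basis set to begin with, set against B3LYP-D3(BJ)/def2-SVP, B3LYP-D3(BJ)/6-31G(d)//B3LYP-D3(BJ)/def2-SVP moves the barrier, counted from the separated molecules, by 0.8 kcal/mol, which counts as about the same, both in electronic energy in the gas phase. Turning to the remaining level, set against B3LYP-D3(BJ)/def2-SVP, M06-2X/def2-TZVP//B3LYP-D3(BJ)/def2-SVP raises the barrier, counted from the separated molecules, by 2.9 kcal/mol, both in electronic energy in the gas phase.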